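What barrier does this step have at each of two levels of calculation, where does it stand among the steps of its class, and what is to be allowed for on a next step of that class?

As drawn in `C/[N+:7]([CH2-:4])=[CH:3]/[C:9](C)=[O:2].C[C:5]#[C:8]Br>>C[N:7]1[CH2:4][C:5](C)=[C:8](Br)[C@H:3]1[C:9](C)=[O:2]`, an acetyl group and a hydrogen sit on C3, a methyl group sits on N7 next to it, a bromine sits on C8, and a methyl group sits on C5.

As drawn, from left to right, this step is a 1,3-dipolar cycloaddition of an azomethine ylide to an alkyne.

The ylide `[CH2-:4]/[N+:7](C)=[CH:3]\[C:9](C)=[O:2]` is an open chain of C3, N7 and C4. N7 carries the formal positive charge and a double bond to C3, while C4 is a methylene end with the formal negative charge. The alkyne `C[C:5]#[C:8]Br` has its triple bond between C5 and C8. Two bonds form: C3-C8 forms between the acetyl-bearing end of the ylide and the bromine-bearing alkyne carbon, and C4-C5 forms between the methylene end and the methyl-bearing alkyne carbon. The triple bond C8-C5 drops to a double bond, and the double bond C3-N7 drops to a single bond. The product `C[C:9](=[O:2])[C@@H:3]1[C:8](Br)=[C:5](C)[CH2:4][N:7]1C` is a neutral five-membered ring of N7, C4, C5, C8 and C3, and its one ring double bond joins the bromine-bearing C8 to the methyl-bearing C5.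

Electronic energies in the gas phase, barriers from the separated molecules; both levels on geometries from B3LYP-D3(BJ)/def2-SVP.

From M06-2X/def2-TZVP to ωB97M-V/def2-TZVP this step's barrier goes from 8.2 kcal/mol to 7.2 kcal/mol: by -1.0 kcal/mol.

Among the 49 steps of its class computed alike the median move is -0.6 kcal/mol; between -1.1 kcal/mol and -0.4 kcal/mol lie eight of ten: this step lies inside that span.

Add the class's median to a barrier at M06-2X/def2-TZVP: in eight of ten or more of these steps the sum lay within 0.5 kcal/mol of the barrier at ωB97M-V/def2-TZVP; on a next step of the class allow for as much.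

If nothing is added, this step's barrier at M06-2X/def2-TZVP is 1.0 kcal/mol off the one at ωB97M-V/def2-TZVP; the class's median added gives a sum of 7.6 kcal/mol, 0.4 kcal/mol away: within the allowance.

This step is one of the 49 steps counted.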